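`C/[N+:3]([CH2-:4])=[CH:7]/C.FC(F)(F)[CH:5]=[CH2:1]>>C[N:3]1[CH2:4][CH2:1][C@H:5](C(F)(F)F)[C@@H:7]1C`

`C/[N+:3]([CH2-:4])=[CH:7]/[C:2](C)=O.FC(F)(F)[CH:5]=[CH2:1]>>C[N:3]1[CH2:4][CH2:1][C@@H:5](C(F)(F)F)[C@H:7]1[C:2](C)=O`

Taken from left to right as drawn, the one reaction is a 1,3-dipolar cycloaddition of an azomethine ylide to an alkene and so is the other.

One group separates the two drawings: C7 of the azomethine ylide carries a methyl group in the methyl member and an acetyl group, joined through its carbonyl carbon C2, in the acetyl member. The left-hand side of each reaction holds two molecules. The ylide has a methyl group on the positively charged N3, a double bond C7-N3 and a negatively charged methylene end, C4, also bonded to N3. Its partner is an alkene with the double bond C5-C1 and a trifluoromethyl group on C5. The right-hand side of each reaction holds one molecule, a ring of five atoms: N3, C4, C1, C5 and C7. This ring has two bonds that the left-hand side does not have, C7-C5 and C4-C1. The double bonds C7-N3 and C5-C1 are gone, and each drops to a single bond. The formal charges on N3 and C4 are gone as well. On the left-hand side the changed group sits on C7, a carbon of the double bond; on the right-hand side it sits on C7 again, the ring carbon that carries the new bond C7-C5.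

Which member has the lower, that is the more negative, reaction energy is said only for differences above 1.0 kcal/mol; the same structures, optimised at B3LYP-D3(BJ)/def2-SVP, are used for both kinds of energy, and the harmonic frequencies come from that level; right-hand side less left-hand side, taken between the separate, relaxed molecules of the two sides: that is either member's reaction energy; the level B3LYP-D3(BJ)/def2-SVP and the gas phase are common to the four reaction energies; each free energy is that of ideal gases at 1 atm and 298.15 K; both reactions join two molecules into one; the entropy lost with the free motion of two molecules enters only the free energy, with a plus sign.

In electronic energy, -70.1 kcal/mol is computed as the reaction energy of the methyl member, -54.0 kcal/mol as that of the acetyl member; the methyl member's reaction energy is the lower of the two, by 16.1 kcal/mol.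

In free energy the methyl member shows a reaction energy of -49.9 kcal/mol, the acetyl member one of -35.0 kcal/mol: the methyl member is lower in reaction energy by 14.9 kcal/mol.

On paper, the acetyl member's reaction forwards and the methyl member's backwards add up to an exchange, whose energy is the acetyl member's reaction energy less the methyl member's.

On going from electronic energy to free energy the reaction energy of the methyl member shifts by +20.2 kcal/mol, the one of the acetyl member by +19.0 kcal/mol: the difference goes from +16.1 kcal/mol to +14.9 kcal/mol, a change of 1.2 kcal/mol.

For 381 pairs from 354 reactions of the class, 0.5 kcal/mol is the median size of a difference's change, 18.6 kcal/mol that of a reaction energy's shift; in eight pairs out of ten the change is 1.0 kcal/mol or less; ranking is possible in electronic energy for 298 pairs: in free energy the ranking comes out the same in 278, opposite in none, too close to call in 20; that count includes this pair.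

Given a further pair from this class, estimate the difference in free energy by the one in electronic energy; eight times out of ten the two lie within 1.0 kcal/mol; the ranking is kept in 278 of 298 ranked pairs; for a single reaction energy the median shift is 18.6 kcal/mol, two times the difference's 0.5 kcal/mol or more; agreement between the two settings is counted; the accuracy of the harmonic treatment is a separate matter.

The rule, applied to this pair, misses by 1.2 kcal/mol, outside the 1.0 kcal/mol allowed; and the methyl member keeps the lower reaction energy from electronic energy to free energy.

How often such an estimate holds was counted on some computed cases of the class; for further cases it may hold less often.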